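`COc1cccc(/[N:7]=[CH:8]/[O:2][c:4]2ccccc2)c1`

Let us start with what sits around the reacting atoms. C8 carries one hydrogen and is joined to N7 and O2. O2 leads on to C4 of an unsubstituted phenyl ring, and N7 bears a benzene ring with a methoxy group in the meta position. On the board we have `COc1cccc(/[N:7]=[CH:8]/[O:2][c:4]2ccccc2)c1>>COc1cccc([N:7]([CH:8]=[O:2])[c:4]2ccccc2)c1`. As drawn, from left to right, this step is a Chapman rearrangement. Reading the two sides, C4-N7 forms and C4-O2 breaks, while O2-C8 rises to a double bond and C8-N7 drops to a single bond.

What would we have guessed from the drawing alone? The forecaster pictured the nitrogen lone pair attacking C4 through a small ring of N7, C8, O2 and C4. It reasoned that the phenyl ring would take up negative charge with no help from a substituent. The forecaster judged that the aryl group on N7 would dampen the nitrogen as a nucleophile. The small ring was thought to force a poor angle of approach. Each of these should add to the cost of the migration. The forecaster expected the new carbon-oxygen double bond to more than pay for the lost aryl ether bond, and it reasoned that two aryl groups on the nitrogen would trim the amide's gain somewhat.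

For the count, we agree that barriers are counted from the reactant at its lowest located minimum; unless something else is named they are given in electronic energy, in the gas phase, at ωB97M-V/def2-TZVP//B3LYP-D3(BJ)/def2-SVP. The calculation gives a barrier of 44.4 kcal/mol in electronic energy above the reactant at its lowest located minimum at ωB97M-V/def2-TZVP//B3LYP-D3(BJ)/def2-SVP in the gas phase. The blind forecast of 42.0 kcal/mol for the barrier in electronic energy above the reactant at its lowest located minimum at ωB97M-V/def2-TZVP//B3LYP-D3(BJ)/def2-SVP in the gas phase lies 2.4 kcal/mol under the calculated value.

Now we walk through the kinds of energy. With zero-point energy included, we write a barrier of 42.5 kcal/mol in electronic energy with zero-point energy above the reactant at its lowest located minimum at ωB97M-V/def2-TZVP//B3LYP-D3(BJ)/def2-SVP in the gas phase. Enthalpy brings us to a barrier of 42.5 kcal/mol in enthalpy above the reactant at its lowest located minimum at ωB97M-V/def2-TZVP//B3LYP-D3(BJ)/def2-SVP in the gas phase. Free energy comes next, as a barrier of 42.4 kcal/mol in free energy (harmonic, 1 atm) above the reactant at its lowest located minimum at ωB97M-V/def2-TZVP//B3LYP-D3(BJ)/def2-SVP in the gas phase. As for the shift itself, going from electronic energy to free energy (harmonic, 1 atm) at B3LYP-D3(BJ)/def2-SVP in the gas phase lowers the barrier, counted from the reactant at its lowest located minimum, by 2.0 kcal/mol.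

The treatment of low modes after Grimme gives each vibration an entropy between that of a harmonic oscillator and that of a free rotor, the softer the vibration the closer to the rotor, while zero-point energy and enthalpy stay harmonic. With that treatment we have a barrier of 42.5 kcal/mol in free energy (low modes after Grimme, 1 atm) above the reactant at its lowest located minimum at ωB97M-V/def2-TZVP//B3LYP-D3(BJ)/def2-SVP in the gas phase. Turning to the standard state, the harmonic treatment gives a barrier of 42.4 kcal/mol in free energy (harmonic, 1 M) above the reactant at its lowest located minimum at ωB97M-V/def2-TZVP//B3LYP-D3(BJ)/def2-SVP in the gas phase. The Grimme treatment gives a barrier of 42.5 kcal/mol in free energy (low modes after Grimme, 1 M) above the reactant at its lowest located minimum at ωB97M-V/def2-TZVP//B3LYP-D3(BJ)/def2-SVP in the gas phase.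

What about the zero of the count? The minimum at the reactant end of the path is a starting point of its own. Counting from it, we find a barrier of 45.1 kcal/mol in electronic energy above the minimum at the reactant end of the path at ωB97M-V/def2-TZVP//B3LYP-D3(BJ)/def2-SVP in the gas phase.

Where does the step lead? We find a reaction energy in electronic energy between the minima at the two ends of the path at ωB97M-V/def2-TZVP//B3LYP-D3(BJ)/def2-SVP in the gas phase that comes to -17.3 kcal/mol. We also find a reaction energy in electronic energy between the minima at the two ends of the path at B3LYP-D3(BJ)/def2-SVP in the gas phase that comes to -18.2 kcal/mol. The calculation has a reaction energy in electronic energy between the separate, relaxed molecules of the two sides at ωB97M-V/def2-TZVP//B3LYP-D3(BJ)/def2-SVP in the gas phase that comes to -17.8 kcal/mol. As to the energy of the whole step, the blind forecast of -19.0 kcal/mol for the reaction energy in electronic energy between the separate, relaxed molecules of the two sides at ωB97M-V/def2-TZVP//B3LYP-D3(BJ)/def2-SVP in the gas phase lies 1.2 kcal/mol under the calculated value and counts as a hit.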